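The step is drawn as `CC(C)C[C:6]1=[CH:1][C@H:2]([SiH3:3])[CH:4]=[CH:7]1>>CC(C)C[C:6]1=[CH:7][C@@H:4]([SiH3:3])[CH:2]=[CH:1]1`. The ring holds five carbon atoms. C2 is its one saturated carbon: it carries one hydrogen and the silyl group, whose silicon is Si3. The ring neighbours of C2 are C1 and C4, each with one hydrogen. C1 is double-bonded to C6, and C4 is double-bonded to C7. C6 carries the isobutyl group, and C6 and C7 are joined to each other.

Read across the arrow, the silyl group stands on C4. The Si3-C4 bond forms and the Si3-C2 bond breaks. C2-C1 and C7-C6 each rise to a double bond, while C4-C7 and C6-C1 each drop to a single bond. As drawn, from left to right, this step is a [1,5]-sigmatropic shift of a silyl group around a cyclopentadiene ring. The two sides of this step are mirror images of one molecule, which a drawing without stereo marks does not show: the step is degenerate.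

What stays open is a matter of energy. How high is the saddle point between the two ends, and how far does that number differ from one level to another? The saddle point and the minima on both sides were optimised at B3LYP-D3(BJ)/def2-SVP in the gas phase. Every other level is a single point on those geometries. What follows is electronic energy at B3LYP-D3(BJ)/def2-SVP in the gas phase, with each barrier counted from the reactant at its lowest located minimum, wherever nothing else is named.

What does each of the other levels do to the barrier? Take the names in turn, beginning with the two that open with the functional name of the geometry's level. Going from B3LYP-D3(BJ)/def2-SVP to B3LYP/6-31G(d)//B3LYP-D3(BJ)/def2-SVP, in electronic energy in the gas phase, moves the barrier, counted from the reactant at its lowest located minimum, by 0.2 kcal/mol: the two values count as about the same (this shift includes the effect of dropping the dispersion correction). Going from B3LYP-D3(BJ)/def2-SVP to B3LYP-D3(BJ)/6-31G(d)//B3LYP-D3(BJ)/def2-SVP, in electronic energy in the gas phase, moves the barrier, counted from the reactant at its lowest located minimum, by 0.0 kcal/mol: the two values count as about the same.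

A second functional name comes next, with one basis set. Going from B3LYP-D3(BJ)/def2-SVP to M06-2X/def2-TZVP//B3LYP-D3(BJ)/def2-SVP, in electronic energy in the gas phase, lowers the barrier, counted from the reactant at its lowest located minimum, by 2.5 kcal/mol.

A third functional name closes the list, with two basis sets. Going from B3LYP-D3(BJ)/def2-SVP to ωB97X-D/6-311+G(d,p)//B3LYP-D3(BJ)/def2-SVP, in electronic energy in the gas phase, moves the barrier, counted from the reactant at its lowest located minimum, by 0.3 kcal/mol: the two values count as about the same. For its other basis set, going from B3LYP-D3(BJ)/def2-SVP to ωB97X-D/def2-TZVP//B3LYP-D3(BJ)/def2-SVP, in electronic energy in the gas phase, moves the barrier, counted from the reactant at its lowest located minimum, by 0.6 kcal/mol: the two values count as about the same.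

With the shifts settled, how high is the barrier itself at each level?

The barrier in electronic energy above the reactant at its lowest located minimum in the gas phase, always with the saddle point and the minima on both sides as optimised at B3LYP-D3(BJ)/def2-SVP, comes to 15.4 kcal/mol at B3LYP-D3(BJ)/def2-SVP, 15.2 kcal/mol at B3LYP/6-31G(d), 15.4 kcal/mol at B3LYP-D3(BJ)/6-31G(d), 12.9 kcal/mol at M06-2X/def2-TZVP, 15.7 kcal/mol at ωB97X-D/6-311+G(d,p) and 14.8 kcal/mol at ωB97X-D/def2-TZVP.

One question remains: what energy separates the reactant and the product? The calculation finds a 0.0 kcal/mol reaction energy between the reactant and the product, each at its lowest located minimum, in electronic energy at B3LYP-D3(BJ)/def2-SVP in the gas phase. Next comes a 0.0 kcal/mol reaction energy between the reactant and the product, each at its lowest located minimum, in electronic energy at M06-2X/def2-TZVP//B3LYP-D3(BJ)/def2-SVP in the gas phase.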